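The bonds to be made and broken can be read off the drawing: `CC(C)C[C:6]#[N+:4][C-:2](C)[CH:3]=[CH2:5]>>CC(C)C[C:6]1=[N:4][C:2](C)=[CH:3][CH2:5]1`. C6-C5 forms, and it is the one new bond; no bond breaks. C2-C3 rises to a double bond, C3-C5 drops to a single bond, and C6-N4 drops from a triple to a double bond. C6 carries the isobutyl group and C2 carries a methyl group. In the reactant, N4 bears a formal plus charge and C2 a formal minus charge; the product as drawn has neither charge. The new bond joins the two ends of the chain C6, N4, C2, C3, C5, so a ring closes. The product holds a five-membered ring. As drawn, from left to right, this step is a 1,5-electrocyclisation of a C-vinyl nitrile ylide.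

A sceptic wants to pin down what is meant before accepting any figure for this step. How high is the saddle point? From what starting point is its height counted? How far does the figure move when the method changes and the geometries stay? And where does the step end? Each of these questions needs its own number.

Unless something else is named, an energy here is an electronic energy at ωB97M-V/def2-TZVP on geometries from B3LYP-D3(BJ)/def2-SVP in the gas phase and a barrier is counted from the reactant at its lowest located minimum. With that convention stated, the saddle point comes with a barrier of 10.4 kcal/mol above the reactant at its lowest located minimum, in electronic energy at ωB97M-V/def2-TZVP//B3LYP-D3(BJ)/def2-SVP in the gas phase.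

Does the count have to begin there? The path has a minimum at its reactant end, and a count can begin at that point as well. Counted from there, the same saddle point has a barrier of 9.3 kcal/mol above the minimum at the reactant end of the path, in electronic energy at ωB97M-V/def2-TZVP//B3LYP-D3(BJ)/def2-SVP in the gas phase.

Now keep the geometries and change the method. What does each choice give? On the geometries optimised at B3LYP-D3(BJ)/def2-SVP, the saddle point's and those of the minima on both sides, the barrier in electronic energy above the reactant at its lowest located minimum in the gas phase comes to 12.8 kcal/mol at B3LYP-D3(BJ)/def2-SVP, 11.8 kcal/mol at B3LYP-D3(BJ)/6-31G(d), 13.0 kcal/mol at M06-2X/6-311+G(d,p), 12.2 kcal/mol at ωB97X-D/def2-SVP and 10.4 kcal/mol at ωB97M-V/def2-TZVP.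

How far does one change move the figure? Take the comparisons one at a time. In one comparison, going from B3LYP-D3(BJ)/def2-SVP to M06-2X/6-311+G(d,p)//B3LYP-D3(BJ)/def2-SVP, in electronic energy in the gas phase, moves the barrier, counted from the reactant at its lowest located minimum, by 0.2 kcal/mol: the two values count as about the same. In the other, going from B3LYP-D3(BJ)/def2-SVP to ωB97X-D/def2-SVP//B3LYP-D3(BJ)/def2-SVP, in electronic energy in the gas phase, moves the barrier, counted from the reactant at its lowest located minimum, by 0.6 kcal/mol: the two values count as about the same.

That leaves the end of the step, the product with its closed ring. The step comes with a reaction energy that comes to -43.4 kcal/mol between the minima at the two ends of the path, in electronic energy at B3LYP-D3(BJ)/def2-SVP in the gas phase. It ends with a reaction energy that comes to -52.7 kcal/mol between the minima at the two ends of the path, in electronic energy at ωB97M-V/def2-TZVP//B3LYP-D3(BJ)/def2-SVP in the gas phase.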